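Which way round does `C[C:7]#[C:6]Br` join `CC(=O)[N-:2]/[N+:8](C)=[N:3]/C`, and what does the calculation say about the two resulting transition states?

Both paths start from the same two molecules and end in a ring of five atoms. In `C/[N:3]=[N+:8](\C)[N-:2]C(C)=O`, N2 carries the acetyl group and the formal negative charge, N8 carries a methyl group and the formal positive charge, and N3 carries a methyl group and is double-bonded to N8. In `C[C:7]#[C:6]Br`, C6 carries the bromine, C7 carries the methyl group, and a triple bond joins the two carbons. The three nitrogens stay linked in a chain, and its two ends, N2 and N3, each take up one of the two carbons. The five ring atoms are therefore the same on both paths: N2, N8, N3, C6 and C7. On both paths, N3-N8 drops to a single bond and the triple bond C6-C7 becomes a double bond.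

The fork lies in which carbon goes to which nitrogen. On path 2, N3-C6 and N2-C7 form, giving `CC(=O)[N:2]1[C:7](C)=[C:6](Br)[N:3](C)[N:8]1C`. On path 1, N3-C7 and N2-C6 form, giving `CC(=O)N1C(Br)=C(C)N(C)N1C`. Three things are open. How long are the new bonds at each transition state? How high is each barrier? Where do the two transition states differ?

Take path 2 to its saddle point, where the reacting atoms form a ring of five atoms. The optimised structure has 2.19 Å for N3-C6 and 2.26 Å for N2-C7 at the transition state of path 2. The saddle point on path 1 also has a ring of five reacting atoms, and there the calculation has 2.20 Å for N3-C7 and 2.22 Å for N2-C6 at the transition state of path 1.

The next question concerns the heights of these two structures. Energies are given in electronic energy at ωB97M-V/def2-TZVP//B3LYP-D3(BJ)/def2-SVP in the gas phase, unless something else is named, and a barrier is counted from the separated molecules. In the calculation, going from path 2 to path 1 raises the barrier in electronic energy above the separated molecules at ωB97M-V/def2-TZVP//B3LYP-D3(BJ)/def2-SVP in the gas phase by 3.0 kcal/mol, from 10.8 kcal/mol to 13.8 kcal/mol. On these barriers, path 2 is favoured over path 1, of the paths computed.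

Where do the two transition states differ? For the progress of the bonds, bond orders are Wiberg bond orders in the IAO basis, at B3LYP-D3(BJ)/def2-SVP. Which of the two new bonds has come further on path 2? At the transition state of path 2, N3-C6 and N2-C7 are about equally far along. And on path 1? N3-C7 and N2-C6 are about equally far along at the transition state of path 1. Where does each transition state lie between the starting molecules and the ring? The transition state is early in both paths. How do the paths compare in overall progress? The two paths are about the same in the mean share of their change in bond order that the two forming bonds have made and the synchronicity, all at the transition state.

That leaves the products. The two rings differ in the placing of the bromine: C6 is bonded to N3 on path 2 and to N2 on path 1. How do the reaction energies compare? The reaction energy in electronic energy between the separate, relaxed molecules of the two sides at ωB97M-V/def2-TZVP//B3LYP-D3(BJ)/def2-SVP in the gas phase on path 2, -69.5 kcal/mol, is lower than that on path 1, -66.4 kcal/mol.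

And at the level that produced the geometries? The barrier in electronic energy above the separated molecules at B3LYP-D3(BJ)/def2-SVP in the gas phase on path 1, 8.2 kcal/mol, is higher than that on path 2, 4.6 kcal/mol.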